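The forecaster could see the drawn structures, the bonds that change, the level and the medium. It could see no number of the calculation: no energy, no length, no bond order.

The structures themselves are quickly read. The reactant `N=C=[C:5]=[C:6]=N` is a chain of five heavy atoms with a nitrogen at either tip and three carbons between them. The other reactant is `[H][H]`. In the product `[H]/N=[CH:6]/[CH:5]=C=N` both hydrogen atoms sit on neighbouring carbons of the chain. Between the two drawings C5-Ha forms, C6-Hb forms and Hb-Ha breaks. The four reacting atoms, C5, C6, Hb and Ha, make up a ring of four at the saddle point. The labelled reaction is `N=C=[C:5]=[C:6]=N.[H][H]>>[H]/N=[CH:6]/[CH:5]=C=N`.

From that much the forecaster reasoned toward a barrier. It argued that a four-centre addition of hydrogen to a double bond should be costly, since the two new bonds to carbon could not form evenly without an orbital mismatch. The forecaster thought that the chain would help, because developing charge could spread into the neighbouring carbon-nitrogen units. It also expected the reaction to give off a good deal of energy. The forecaster concluded that the barrier should come out below that of a plain alkene, though it would remain a serious obstacle.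

On geometry, the forecaster assumed that the saddle point would be uneven, with one hydrogen close to its carbon and the other one further from its own. It guessed that C5-Ha would be the tighter contact and C6-Hb the wider one. The forecaster judged that a strongly energy-releasing reaction with a costly intrinsic barrier should give a central transition state, and that the bond between the hydrogens would be stretched there.

Now the calculation, geometry before energy. The saddle point shows 1.39 Å for C5-Ha and 1.67 Å for C6-Hb and 1.08 Å for Hb-Ha at the transition state. To ask how much of each bond is there, one needs a definition: bond orders are Wiberg bond orders in the IAO basis and charges are IAO charges, at B3LYP-D3(BJ)/def2-SVP on the data set's geometries. On the two new bonds to carbon the calculation gives a bond order of 0.41 for C5-Ha at the transition state and a bond order of 0.32 for C6-Hb. For the bond between the hydrogens it gives a bond order of 0.34 for Hb-Ha. As shares of the whole change: C5-Ha has made 45% of its change in bond order, C6-Hb has made 35% of its change in bond order, and Hb-Ha has made 66% of its change in bond order. Over the set of three, on average the three forming and breaking bonds stand at 49% of their change in bond order. The charges tell how the two hydrogens differ: the calculation gives a charge of 0.19 e on Ha and a charge of -0.17 e on Hb. The two carbons carry a charge of -0.37 e on C5 and a charge of 0.27 e on C6.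

The next question is how high the saddle point stands. For what comes next, the level is B3LYP-D3/TZVP in the gas phase and the energies are given in electronic energy, unless something else is named; a barrier is counted from the separate reactants, each as the data set optimised it on its own. Bond orders and charges are ours, at B3LYP-D3(BJ)/def2-SVP on the geometries of the RGD1 data set; the energies are that set's own, at B3LYP-D3/TZVP; the set assigned the saddle point to this reaction with a trained classifier, and it reports no path followed from it at a DFT level. The calculation gives a barrier of 67.5 kcal/mol in electronic energy at B3LYP-D3/TZVP in the gas phase (above the separate reactants, each as the data set optimised it on its own). For the two sides it gives a reaction energy in electronic energy at B3LYP-D3/TZVP in the gas phase (between the molecules of the two sides, each as the data set optimised it on its own) that comes to -34.4 kcal/mol. For the way back it gives a reverse barrier of 101.9 kcal/mol in electronic energy at B3LYP-D3/TZVP in the gas phase (above the product as the data set optimised it on its own).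

That leaves the verdicts, item by item. On the barrier: the blind forecast of 52.0 kcal/mol for the barrier in electronic energy at B3LYP-D3/TZVP in the gas phase (above the separate reactants, each as the data set optimised it on its own) came out 15.5 kcal/mol too low. On the look of the saddle point: the blind forecast that the transition state would be central holds: the transition state is central. On the contact at C5: the blind forecast of 1.40 Å for C5-Ha at the transition state came out 0.01 Å too long, which counts as a hit. On the contact at C6: the forecast of 1.72 Å for C6-Hb came out 0.05 Å too long, which counts as a hit.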